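Notes to self on one cycloaddition, read from the drawings before any energy comes in. The diene is `C=CC(=C)Cl`, with labels `Cl[C:6]([CH:4]=[CH2:1])=[CH2:9]`. Its four-carbon chain runs C1, C4, C6, C9; both ends are methylene carbons, and the only substituent is a chlorine on the inner carbon C6. The partner is `O=C/C=C/Cl`, with labels `O=C/[CH:5]=[CH:3]/Cl`. Its reacting double bond is C5-C3: C5 carries the aldehyde group and C3 carries a chlorine, the two groups standing trans across that bond.

The product `O=C[C@H:5]1[CH2:1][CH:4]=[C:6](Cl)[CH2:9][C@@H:3]1Cl` is a six-membered carbocycle. Two bonds form: C1-C5 forms and C9-C3 forms. C1-C4, C6-C9 and C5-C3 each drop to a single bond, and C4-C6 rises to a double bond. So the aldehyde-bearing carbon C5 ends up next to C1, the chlorine-bearing C3 next to C9, and the two substituents are neighbours on the ring. At the transition state the reacting atoms form a ring of six atoms; the arrangement is endo, and the aldehyde's carbonyl group is s-cis to the reacting double bond beside it.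

Now what one would expect with structures only. The forecaster reasoned that the aldehyde should activate the double bond of the second partner. It thought the chlorine on C3 would work against that activation and would also get in the way of the new bond at C3. The forecaster concluded that the barrier should lie in the range of a moderately activated dienophile with a simple diene. For the reaction energy, the forecaster argued that trading two pi bonds for two sigma bonds should release a lot of energy. It expected that release to be trimmed by the lost conjugation between the double bond and the carbonyl group and by the two neighbouring substituents on the ring.

Convention before any number: energies are given in electronic energy at ωB97M-V/def2-TZVP//B3LYP-D3(BJ)/def2-SVP in the gas phase, unless something else is named, and a barrier is counted from the separated molecules. For the height of the saddle point, the blind forecast of 24.0 kcal/mol for the barrier in electronic energy above the separated molecules at ωB97M-V/def2-TZVP//B3LYP-D3(BJ)/def2-SVP in the gas phase was 5.5 kcal/mol too high. Product side next: the blind forecast of -36.0 kcal/mol for the reaction energy in electronic energy between the separate, relaxed molecules of the two sides at ωB97M-V/def2-TZVP//B3LYP-D3(BJ)/def2-SVP in the gas phase was 10.9 kcal/mol too high.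

That barrier is one of several that belong to this same saddle point. Changing only the level, keeping the structures of the saddle point and of the minima on both sides as B3LYP-D3(BJ)/def2-SVP gave them, the barrier in electronic energy above the separated molecules in the gas phase is 11.4 kcal/mol at B3LYP-D3(BJ)/def2-SVP, 11.0 kcal/mol at B3LYP-D3(BJ)/6-31G(d), 14.0 kcal/mol at M06-2X/6-31G(d), 15.9 kcal/mol at ωB97X-D/def2-SVP and 18.5 kcal/mol at ωB97M-V/def2-TZVP. Shifts against the level of the geometry, for my own bookkeeping: in electronic energy in the gas phase, the change from B3LYP-D3(BJ)/def2-SVP to B3LYP-D3(BJ)/6-31G(d)//B3LYP-D3(BJ)/def2-SVP moves the barrier, counted from the separated molecules, by 0.4 kcal/mol, which counts as about the same. With the next functional, in electronic energy in the gas phase, the change from B3LYP-D3(BJ)/def2-SVP to M06-2X/6-31G(d)//B3LYP-D3(BJ)/def2-SVP raises the barrier, counted from the separated molecules, by 2.6 kcal/mol. Then, in electronic energy in the gas phase, the change from B3LYP-D3(BJ)/def2-SVP to ωB97X-D/def2-SVP//B3LYP-D3(BJ)/def2-SVP raises the barrier, counted from the separated molecules, by 4.5 kcal/mol.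

The medium comes at the end. For toluene, going from the gas phase to a conductor-like polarizable continuum model of toluene at B3LYP-D3(BJ)/def2-SVP, in electronic energy, moves the barrier, counted from the separated molecules, by 0.1 kcal/mol, which counts as about the same, and going from the gas phase to the SMD (solvation model based on density) continuum model of toluene at B3LYP-D3(BJ)/def2-SVP, in electronic energy, moves the barrier, counted from the separated molecules, by 0.0 kcal/mol, which counts as about the same. For acetonitrile, going from the gas phase to a conductor-like polarizable continuum model of acetonitrile at B3LYP-D3(BJ)/def2-SVP, in electronic energy, moves the barrier, counted from the separated molecules, by 0.2 kcal/mol, which counts as about the same, and going from the gas phase to the SMD (solvation model based on density) continuum model of acetonitrile at B3LYP-D3(BJ)/def2-SVP, in electronic energy, moves the barrier, counted from the separated molecules, by 0.3 kcal/mol, which counts as about the same.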